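The bonds to be made and broken stand in the labels of `C[C:10](=[CH:6][CH-:8][N+:4](c1ccc(Br)cc1)=[CH2:5])[CH3:7]>>C[C:10](/[CH:6]=[CH:8]\[N:4](c1ccc(Br)cc1)[CH3:5])=[CH2:7]`: H7-C5 forms and H7-C7 breaks. As drawn, from left to right, this step is a [1,6] shift of hydrogen from a methyl group, cis to the dipole on the far carbon of the vinyl group, to the methylene end of a vinyl azomethine ylide, giving an N-methyl-1-aminodiene. On the left stands a molecule of no net charge that bears two formal charges, the positive one on N4 and the negative one on C8. N4-C5 is drawn double there, with C5 a methylene carbon holding two hydrogens. C7 is a methyl carbon, and H7 is one of its three hydrogens. C10-C6 is drawn double on this side, and C10 carries a second methyl group. N4 carries a para-bromophenyl group. On the right stands the aminodiene, drawn with no formal charge on any atom. The former H7 now belongs to C5, which has become a methyl carbon on N4, and C7 has become a methylene carbon with two hydrogens. N4-C5 drops to a single bond. C10-C6 drops to a single bond. C7-C10 rises to a double bond, and C6-C8 rises to a double bond. The drawing places C10 and N4 cis across C6-C8. The level is B3LYP-D3(BJ)/def2-SVP in the gas phase, for geometries and harmonic frequencies too; the two reaction energies told here are taken between the reactant and the product, each at its lowest located minimum, as the product side's energy less the reactant side's; in this class one molecule becomes another; free energies are for ideal gases at 298.15 K, each species at 1 atm; the entropy term of a correction is minus that temperature times the change of entropy, so a loss of entropy gives it a plus sign. The correction of this step is +2.3 kcal/mol: its reaction energy is -24.9 kcal/mol in electronic energy and -22.6 kcal/mol in free energy. +0.9 kcal/mol is the entropy term by itself: with the count of molecules unchanged, translation carries over and rotation nearly so; the remaining +1.4 kcal/mol of the correction comes from zero-point energy and thermal enthalpy. Over all 17,607 computed steps in which one molecule becomes another, whatever their class, none larger than 26 non-hydrogen atoms, +0.1 kcal/mol is the median correction, and from -1.6 kcal/mol to +3.1 kcal/mol lie four in five; so the rule by the count of molecules reads, for a step of no known class: its electronic reaction energy unchanged, with 3.0 kcal/mol as the margin. Taken by itself, this class has 127 counted steps with a median correction of +1.4 kcal/mol, and +0.3 kcal/mol to +2.5 kcal/mol holds four in five; this step lies inside that range. To estimate the reaction energy in free energy of a further step of this class, add 1.4 kcal/mol to its electronic reaction energy and allow a margin of 1.1 kcal/mol, and at least four in five of the counted corrections lie that near the median; the two margins come from how far the corrections scatter; the error of the level itself is in neither; this class's margin exceeds half of its median correction (1.1 kcal/mol against 1.4 kcal/mol): four in five counted steps are corrected the same way, by anything from +0.3 kcal/mol to +2.5 kcal/mol, so the class's rule gives the sign rather than the amount. Worked on this step, the rule by the count of molecules keeps -24.9 kcal/mol; the calculation has -22.6 kcal/mol; the two lie 2.3 kcal/mol apart, inside the count's margin of 3.0 kcal/mol. By the class's median, -24.9 kcal/mol plus 1.4 kcal/mol, the estimate for this step is -23.5 kcal/mol: a gap of 0.9 kcal/mol to the computed -22.6 kcal/mol, inside the class's margin of 1.1 kcal/mol; of the two the class's rule lands nearer.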